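One molecule carries a single hydrogen on each of its two end atoms, and the other carries two carbon groups on one alkene carbon and none on the other: `[CH:1]#[N+:8][NH-:3].C[C:6](CO)=[CH2:9]>>C[C@:6]1(CO)[CH:1]=[N:8][NH:3][CH2:9]1`. As drawn, from left to right, this step is a 1,3-dipolar cycloaddition of a nitrile imine to an alkene.

What is each molecule? The three-atom chain `[CH:1]#[N+:8][NH-:3]` runs from C1 through N8 to N3. C1 bears one hydrogen and is triply bonded to N8, which carries the formal positive charge. N3 is singly bonded to N8, bears one hydrogen and carries the formal negative charge. The alcohol `C[C:6](CO)=[CH2:9]` has a terminal alkene: C6 bears a methyl group and a hydroxymethyl group and is doubly bonded to C9, a methylene end.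

Which atoms of the two molecules meet? Two bonds form, C1-C6 and N3-C9. The carbon end of the chain is joined to the substituted alkene carbon, and the nitrogen end is joined to the methylene end. The hydroxyl group stands one carbon away from C6, and none of its bonds changes as drawn.

What becomes of the bonds already there? C1-N8, drawn triple, drops to a double bond. C6-C9, drawn double, drops to a single bond. N8-N3 is drawn single on both sides. The drawn product carries neither formal charge.

What is new in the product? The structure `C[C@:6]1(CO)[CH:1]=[N:8][NH:3][CH2:9]1` holds a ring of five atoms, closed by the two new bonds. C6 now bears four carbon neighbours and is drawn as a stereocentre, C1 bears its hydrogen and a double bond to N8, and C9 is a ring methylene bonded to N3.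

Both barriers are electronic energies in the gas phase, counted from the separated molecules, on geometries from B3LYP-D3(BJ)/def2-SVP. The barrier of this step: 6.9 kcal/mol at B3LYP-D3(BJ)/def2-SVP; 8.8 kcal/mol at B3LYP-D3(BJ)/def2-TZVP; the move, +1.9 kcal/mol. Eight of ten of the 173 steps of its class computed alike show a move between +2.1 kcal/mol and +3.9 kcal/mol, with a median of +2.6 kcal/mol: this step lies under the lower end of that span. Add the class's median to a barrier at B3LYP-D3(BJ)/def2-SVP: in eight of ten or more of these steps the sum lay within 1.3 kcal/mol of the barrier at B3LYP-D3(BJ)/def2-TZVP; on a next step of the class allow for as much. For this step too the sum came within the allowance: 9.5 kcal/mol, 0.7 kcal/mol from its barrier at B3LYP-D3(BJ)/def2-TZVP.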